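The bonds to make and the bonds to break can be read by their atom labels in the reaction as drawn: `O=[CH:7][CH2:3]O.C[C:1](N)=[O:5]>>C[C@:1](N)([O:5][CH:7]=O)[CH2:3]O`. A carbon-carbon bond forms, a carbon-oxygen bond forms, a carbon-carbon bond breaks and a carbon-oxygen double bond becomes a single bond: this pattern the step shares with the other members of its class, steps that start from two molecules, all from a public data set, all recomputed alike. Of a structure only the changing bonds, and which of them have an atom in common, decide on membership; 10 non-hydrogen atoms is the largest member's size.

C3-C1 and C7-O5 are the two bonds to make, C3-C7 is the one to break, and C1-O5 drops to a single bond. One molecule, `O=[CH:7][CH2:3]O`, is glycolaldehyde: C7 is the aldehyde carbon, with its hydrogen and its doubly bonded oxygen, and C3 is the methylene carbon attached to it, which bears the hydroxyl group. The other, `C[C:1](N)=[O:5]`, is acetamide: C1 is the amide carbon, which bears a methyl group and an amino group, and O5 is its carbonyl oxygen. At the saddle point C1, O5, C7 and C3 stand in a ring of four atoms. The new C3-C1 bond joins the two carbon skeletons, and the new C7-O5 bond puts the old aldehyde carbon on the old amide oxygen. The product, `C[C@@:1](N)([CH2:3]O)[O:5][CH:7]=O`, is an open chain in which C3 and C7 are linked through C1 and O5. C7 is now the carbon of a formate ester, and C1 is a stereocentre with four different groups: methyl, amino, hydroxymethyl and the formate oxygen O5.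

On geometries from B3LYP-D3(BJ)/def2-SVP throughout: electronic energies in the gas phase, with barriers from the separated molecules. Between B3LYP-D3(BJ)/def2-SVP and ωB97M-V/def2-TZVP this step's barrier moves by +5.3 kcal/mol: from 60.1 kcal/mol to 65.4 kcal/mol. Eight of ten of the 73 steps of its class computed alike show a move between +2.1 kcal/mol and +5.8 kcal/mol, with a median of +3.8 kcal/mol: this step lies inside that span. For a next step of this class computed alike, add the class's median to its barrier at B3LYP-D3(BJ)/def2-SVP and allow 2.0 kcal/mol either way for the barrier at ωB97M-V/def2-TZVP: of the steps counted, eight of ten or more bear that out. Taken as it is, this step's barrier at B3LYP-D3(BJ)/def2-SVP misses the one at ωB97M-V/def2-TZVP by 5.3 kcal/mol; once the median is added the distance is 1.5 kcal/mol (the sum: 63.9 kcal/mol): within the allowance. The 73 steps counted include this step.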